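Student: Which bonds change in this step, and what margin do I keep on its barrier?

Tutor: Take the drawing and read the groups at the reacting atoms: `O=[S:5]1(=O)[CH2:10][CH:1]=[CH:8][C:3](c2ccccc2F)=[CH:7][CH2:4]1>>O=[S:5]=O.Fc1ccccc1/[C:3](=[CH:8]/[CH:1]=[CH2:10])[CH:7]=[CH2:4]`. As drawn, from left to right, this step is a cheletropic loss of sulfur dioxide from a 2,7-dihydrothiepine 1,1-dioxide to a hexa-1,3,5-triene whose middle double bond is cis along the chain.

The ring of the reactant has seven atoms; going round from sulfur they are S5, C10, C1, C8, C3, C7 and C4. S5 carries two oxygens, each drawn with a double bond. Its two ring neighbours are the methylene carbons C10 and C4, each bearing two hydrogens and no further group. Along the ring from C10 lies C1, joined by a double bond to C8. Along the ring from C4 lies C7, joined by a double bond to C3. C1, C8 and C7 each bear one hydrogen. C3 bears the ring's one substituent, a phenyl group with fluorine on the carbon next to the point of attachment. C8 and C3 are joined by a single bond.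

In the step, C10-S5 and C4-S5 break, and sulfur dioxide, `O=S=O`, is one product. The other product, `[CH2:10]=[CH:1]/[CH:8]=[C:3](\[CH:7]=[CH2:4])c1ccccc1F`, is an open chain of six carbons with methylene ends at C10 and C4. C10-C1 rises to a double bond, C8-C3 rises to a double bond and C7-C4 rises to a double bond, while C1-C8 drops to a single bond and C3-C7 drops to a single bond.

The two barriers told here count from the reactant at its lowest located minimum; in this class one molecule passes through the saddle point; all at B3LYP-D3(BJ)/def2-SVP in the gas phase, the geometries and harmonic frequencies too. Vibrations keep half a quantum each even at absolute zero: the zero-point energy; its change on the way to the saddle point goes into the barrier. This step's barrier goes from 20.6 kcal/mol in electronic energy to 17.7 kcal/mol with zero-point energy: by -2.9 kcal/mol. 109 of this class's steps give a median correction of -2.7 kcal/mol; their middle four fifths span -3.0 kcal/mol to -2.5 kcal/mol; the step told here lies inside that range. Taking 2.7 kcal/mol off the electronic barrier of each of these steps gave the one with zero-point energy to within 0.3 kcal/mol in at least four cases in five: the margin to keep. Checked on this step itself: 17.9 kcal/mol from the rule, 17.7 kcal/mol from the calculation, a distance of 0.2 kcal/mol, inside the margin. On the same geometries the more reliable ωB97M-V/def2-TZVP gives this step an electronic barrier of 37.6 kcal/mol.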